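The bonds to be made in `COC[C:6](=[C:9]=[O:3])[C:8](C)=[O:5].C[C:4](C(F)(F)F)=[O:7]>>COC[C:6]1=[C:8](C)[O:5][C@@:4](C)(C(F)(F)F)[O:7][C:9]1=[O:3]` are O5-C4 and C9-O7. No bond breaks outright as drawn. C4-O7, O5-C8 and C6-C9 each drop to a single bond, and C8-C6 rises to a double bond.

As drawn, from left to right, this step is a [4+2] cycloaddition of an alpha-oxoketene with a carbonyl compound to a 1,3-dioxin-4-one.

The left-hand side holds two separate molecules. The alpha-oxoketene `COC[C:6](=[C:9]=[O:3])[C:8](C)=[O:5]` carries a methoxymethyl group at C6, and its ketene unit runs from C6 through C9 to O3. C6 also bears an acetyl group, whose carbonyl carbon is C8 and whose carbonyl oxygen is O5. Its partner is the ketone `C[C:4](=[O:7])C(F)(F)F`, whose carbonyl carbon C4 bears a methyl group and a trifluoromethyl group and whose carbonyl oxygen is O7.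

The right-hand side holds one molecule, `COC[C:6]1=[C:8](C)[O:5][C@@:4](C)(C(F)(F)F)[O:7][C:9]1=[O:3]`, with a six-membered ring that runs through C6, C8, O5, C4, O7 and C9 and closes at C6. In that ring C4 has O5 and O7 as neighbours, along with its methyl and trifluoromethyl groups. These are four different substituents, and the drawing gives C4 one definite configuration. C9 bears O3 as a carbonyl oxygen and O7 as a ring oxygen, an ester linkage.

By reaction energy is meant the difference between the separate, relaxed molecules of the two sides; the energies are electronic, in the gas phase; the geometries come from B3LYP-D3(BJ)/def2-SVP and stay the same at both levels. The reaction energy of this step is -32.4 kcal/mol at M06-2X/def2-TZVP, -31.4 kcal/mol at ωB97M-V/def2-TZVP: the reaction energy shifts by +1.0 kcal/mol. For this class (473 counted steps), shifts run from +1.2 kcal/mol to +2.5 kcal/mol in eight cases of ten, with a median of +1.9 kcal/mol; this step, one of those counted, lies under that span. For a further step in this class, add 1.9 kcal/mol to its reaction energy at M06-2X/def2-TZVP to estimate the one at ωB97M-V/def2-TZVP; the margin is 0.7 kcal/mol (how far the span above reaches from its median); the margin tells how well the one level can stand in for the other in this class, not how accurate either is. For this step the rule yields -32.4 kcal/mol plus 1.9 kcal/mol, that is -30.5 kcal/mol; at ωB97M-V/def2-TZVP the calculation gives -31.4 kcal/mol, 0.9 kcal/mol away, outside the margin.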